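`CC(C)/[CH:1]=[S+:5]/[O-:6].C[C:3]#[C:8]Br>>CC(C)[C@@H:1]1[S:5][O:6][C:3](C)=[C:8]1Br`

`Clc1ccc(/[CH:1]=[S+:5]/[O-:6])cc1.C[C:3]#[C:8]Br>>C[C:3]1=[C:8](Br)[C@@H:1](c2ccc(Cl)cc2)[S:5][O:6]1`

The pair shown is made of two reactions of a single class: from left to right as drawn, a 1,3-dipolar cycloaddition of a sulfine (a thiocarbonyl oxide) to an alkyne each time.

Both reactions use the same alkyne, and both build the same ring. On the left-hand side of each stands that alkyne, with a methyl group on C3, a bromine on C8 and a triple bond C3-C8. Beside it stands a sulfine, in which C1 is double-bonded to S5 and S5 carries O6, with a formal plus on S5 and a formal minus on O6. On the right-hand side of each stands one neutral molecule, a five-membered ring running C1, S5, O6, C3, C8. Reading across the arrow, the right-hand side has two new bonds, C1-C8 and O6-C3. No bond is gone altogether, and no atom leaves. C1-S5 drops to a single bond, and C3-C8 is a double bond in the ring. The formal charges on S5 and O6 are gone. One group differs: the isopropyl member has an isopropyl group on C1, and the 4-chlorophenyl member has a 4-chlorophenyl group there. On each side that group sits directly on an atom whose bonds change: the carbon end of the sulfine on the left-hand side, and the ring carbon between S5 and C8 on the right-hand side.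

The structures of reactants and products were optimised once, at B3LYP-D3(BJ)/def2-SVP, and both levels use them; reaction energies are ranked with their signs, the more negative being the lower, and not ranked at 1.0 kcal/mol or less apart; a reaction energy is, for both members, the difference between the separate, relaxed molecules of the two sides, left-hand side subtracted from right-hand side; neither the kind of energy nor the medium changes: each number is an electronic reaction energy in the gas phase.

The reaction energies at B3LYP-D3(BJ)/def2-SVP are -71.9 kcal/mol (the isopropyl member) and -67.0 kcal/mol (the 4-chlorophenyl member): the isopropyl member is lower in reaction energy by 4.9 kcal/mol.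

At ωB97M-V/def2-TZVP the reaction energy of the isopropyl member is -59.8 kcal/mol and that of the 4-chlorophenyl member -58.3 kcal/mol; the difference comes to 1.5 kcal/mol, and the lower value belongs to the isopropyl member.

The difference, the 4-chlorophenyl member's reaction energy less the isopropyl member's, is what a formal exchange would cost or give: the 4-chlorophenyl member's reaction forwards together with the isopropyl member's backwards.

The isopropyl member's reaction energy shifts by +12.1 kcal/mol between B3LYP-D3(BJ)/def2-SVP and ωB97M-V/def2-TZVP; the 4-chlorophenyl member's shifts by +8.7 kcal/mol; the difference between the two changes by 3.4 kcal/mol, from +4.9 kcal/mol to +1.5 kcal/mol.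

For this class the count runs over 566 pairs, which draw on 461 reactions: signs aside, the median is 11.6 kcal/mol for a reaction energy's shift and 0.6 kcal/mol for a difference's change, and 1.8 kcal/mol bounds the change in eight pairs out of ten; 435 pairs can be ranked at B3LYP-D3(BJ)/def2-SVP, and at ωB97M-V/def2-TZVP the ranking is unchanged in 374, reversed in none and lost, as too close, in 61; that count includes this pair.

Looking ahead to the next pair of this class, take the difference as it stands at B3LYP-D3(BJ)/def2-SVP and use that value at ωB97M-V/def2-TZVP: eight pairs out of ten stay within 1.8 kcal/mol; of the 435 ranked pairs the ranking survives in 374; the 0.6 kcal/mol of a difference compares with 11.6 kcal/mol for a reaction energy on its own: at least double; whether either level is right in itself, these counts do not say.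

This pair: a change of 3.4 kcal/mol in the difference, outside the 1.8 kcal/mol that covers eight pairs in ten; the ranking is the same both times: the isopropyl member lies lower at B3LYP-D3(BJ)/def2-SVP and at ωB97M-V/def2-TZVP.

How often such an estimate holds was counted on some computed cases of the class; for further cases it may hold less often.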